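Which groups sit on and next to the reacting atoms in `CC(C)(C)[C:8](C(=[OH+])/[CH:5]=[CH:1]/Cl)=[CH2:4]>>CC(C)(C)[C+:8]1C(O)=[CH:5][C@@H:1](Cl)[CH2:4]1`? The step drawn here, read from left to right, is a Nazarov cyclisation.

In the reactant `[CH2:4]=[C:8](C(=[OH+])/[CH:5]=[CH:1]/Cl)C(C)(C)C`, a tert-butyl group stands on C8, and a double bond joins C8 to C4, a methylene end. The third neighbour of C8 is the carbonyl carbon, whose oxygen is protonated and carries the formal positive charge. That carbonyl carbon is also bonded to C5. C5 bears one hydrogen and a double bond to C1, and C1 bears one hydrogen and a chlorine atom. Across that double bond, the chlorine is drawn trans to the carbonyl carbon.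

How are the reacting atoms arranged? Five carbons form an open chain: C4, C8, the carbonyl carbon, C5 and C1. C4 and C1 stand at its two ends, each of them a carbon of a double bond.

Which bonds change? C4-C1 forms, and it is the one new bond between the two ends of the chain. C4-C8 drops to a single bond. C5-C1 also drops to a single bond.

What is new in the product `CC(C)(C)[C+:8]1[CH2:4][C@H:1](Cl)[CH:5]=C1O`? It holds a new five-membered carbon ring. C4 is now a ring methylene, and C1 is a ring carbon with its chlorine and hydrogen, drawn as a stereocentre of one configuration. The oxygen is a hydroxyl group on a carbon that is double-bonded to C5. The formal positive charge stands on C8, which keeps its tert-butyl group.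

The geometries come from B3LYP-D3(BJ)/def2-SVP; the barriers, electronic energies in the gas phase, count from the reactant at its lowest located minimum.

17.1 kcal/mol at B3LYP-D3(BJ)/def2-SVP, 16.0 kcal/mol at ωB97M-V/def2-TZVP: this step's barrier moves by -1.1 kcal/mol between the two. Eight of ten of the 130 steps of its class computed alike show a move between -3.5 kcal/mol and +0.6 kcal/mol, with a median of -1.2 kcal/mol: this step lies inside that span. What to allow for on a next step of this class computed alike: 2.3 kcal/mol around the barrier at B3LYP-D3(BJ)/def2-SVP with the class's median added, as in eight of ten or more of these steps. For this step the sum is 15.9 kcal/mol and the barrier at ωB97M-V/def2-TZVP 16.0 kcal/mol: 0.1 kcal/mol apart, within the allowance; taken as it is, the barrier at B3LYP-D3(BJ)/def2-SVP misses that at ωB97M-V/def2-TZVP by 1.1 kcal/mol; this step is itself among the 130 steps counted.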